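Start with me at the reactant end, where every bond is still as drawn. You have two molecules. One is `[H]/[N:7]=[O+:5]/[CH-:1]C`, a short chain in which the carbon C1 carries a formal negative charge, the oxygen O5 next to it carries a formal positive charge, and O5 is drawn with a double bond to the nitrogen N7. The other is dihydrogen, `[H][H]`. The product is `C[CH2:1][O:5][NH2:7]`.

What has to happen? Compare the two sides, atom by atom. C1 picks up Ha, so C1-Ha forms. N7 picks up Hb, so N7-Hb forms. The two hydrogens part, so Hb-Ha breaks. Now count the reacting atoms: C1, O5, N7, Hb and Ha. At the transition state they form a ring of five atoms, with dihydrogen bridging the two ends of the chain.

That leaves you with questions that the drawing cannot settle. How high is the barrier? Where on the path does the transition state lie? And how far has each bond come there?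

A word on the quantities you will meet: the bond orders are of Wiberg's kind, in the IAO basis and the charges are IAO charges. And on the energies: what follows is electronic energy at B3LYP-D3(BJ)/def2-SVP in the gas phase wherever nothing else is named, with each barrier counted from the complex of the two partners.

Now walk along the path. Look at the point nearest the start, and keep your eye on the distance from each hydrogen to its future partner: at 2% of the stretch of the path in which the bonds change the electronic energy at B3LYP-D3(BJ)/def2-SVP in the gas phase is 4.0 kcal/mol above the complex of the two partners, with C1-Ha at 2.42 Å (bond order 0.04), N7-Hb at 2.05 Å (0.08), Hb-Ha at 0.80 Å (0.91).

Where is the top? In the calculation, the transition state lies at 50% of the stretch of the path in which the bonds change. Does that make it a midway structure in terms of bonding? Here you need a second measure: judged by how far the bond changes have come, the transition state is early. For the dihydrogen bond and the new bond to nitrogen, Hb-Ha and N7-Hb are about equally far along at the transition state. Is there any resting place on the way? The path runs in one stage.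

How much does the top cost? The path itself has a barrier in electronic energy above the complex of the two partners at B3LYP-D3(BJ)/def2-SVP in the gas phase that comes to 9.7 kcal/mol. On the same geometries, the second method finds a barrier in electronic energy above the complex of the two partners at ωB97M-V/def2-TZVP//B3LYP-D3(BJ)/def2-SVP in the gas phase that comes to 11.2 kcal/mol.

Beyond the top, you can ask where each bond passes the middle of its own change. Take the bond within dihydrogen: Hb-Ha reaches half of its change at 62% of the stretch of the path in which the bonds change. For the bonds to nitrogen and to carbon, N7-Hb reaches half of its change at 64% of that stretch, and C1-Ha reaches half of its change at 68% of that stretch.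

Finally, go almost to the product end and look again at the same three distances, and at the energy: at 94% of the stretch of the path in which the bonds change the electronic energy at B3LYP-D3(BJ)/def2-SVP in the gas phase is 29.4 kcal/mol below the complex of the two partners, with C1-Ha at 1.35 Å (bond order 0.83), N7-Hb at 1.09 Å (0.87), Hb-Ha at 1.49 Å (0.06).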